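`Fc1ccc([C:8]2([C:7](=[O:1])[N-:6][Cl:9])CC2)cc1`

We have to make C8-N6 and break C8-C7 and N6-Cl9 in `Fc1ccc([C:8]2([C:7](=[O:1])[N-:6][Cl:9])CC2)cc1>>Fc1ccc([C:8]2([N:6]=[C:7]=[O:1])CC2)cc1.[Cl-:9]`. The step drawn here, read from left to right, is a Hofmann rearrangement of an N-haloamide anion to an isocyanate and a halide ion. Let us look at what the drawing asks of us. C7 starts out carrying O1, N6 and C8, and it ends up carrying O1 and N6 alone. N6 starts out with a formal negative charge and a chlorine, and in the product it carries C8 and has lost the chlorine. The charge leaves with Cl9 as chloride. C7-N6 gains double-bond character. One bond forms, two break, and we want to talk about the saddle point on the way.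

So what do we mean when we say the barrier of this step? How high does the saddle point stand, from which zero do we count, and what becomes of the number when we change the level or the medium?

We fix the convention now: unless something else is named, an energy here is an electronic energy at ωB97M-V/def2-TZVP on geometries from B3LYP-D3(BJ)/ma-def2-SVP (with p functions on hydrogen) in a conductor-like polarizable continuum model of water and a barrier is counted from the reactant at its lowest located minimum; the geometries were optimised in that medium too. On that convention the step from `O=C([N-]Cl)C1(c2ccc(F)cc2)CC1` carries a barrier of 20.4 kcal/mol above the reactant at its lowest located minimum, in electronic energy at ωB97M-V/def2-TZVP//B3LYP-D3(BJ)/ma-def2-SVP (with p functions on hydrogen) in a conductor-like polarizable continuum model of water.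

Now the starting point of the count. The reactant here is one anion, with no second partner in the drawing. The path itself has a minimum at its reactant end, and that gives us a zero of its own. From that zero we get a barrier of 20.4 kcal/mol above the minimum at the reactant end of the path, in electronic energy at ωB97M-V/def2-TZVP//B3LYP-D3(BJ)/ma-def2-SVP (with p functions on hydrogen) in a conductor-like polarizable continuum model of water.

Next we hold the structures still and change the method. Level after level on the same structures (the saddle point and the minima on both sides, from B3LYP-D3(BJ)/ma-def2-SVP (with p functions on hydrogen)), the barrier in electronic energy above the reactant at its lowest located minimum in a conductor-like polarizable continuum model of water reads 12.8 kcal/mol at B3LYP-D3(BJ)/ma-def2-SVP (with p functions on hydrogen), 14.7 kcal/mol at B3LYP-D3(BJ)/def2-TZVP, 19.5 kcal/mol at ωB97X-D/def2-TZVP and 20.4 kcal/mol at ωB97M-V/def2-TZVP.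

How much of the barrier hangs on the medium? Three media are on the board. Take the first: going from the gas phase to a conductor-like polarizable continuum model of dichloromethane at B3LYP-D3(BJ)/ma-def2-SVP (with p functions on hydrogen), both on the geometries optimised in a conductor-like polarizable continuum model of water, in electronic energy, lowers the barrier, counted from the reactant at its lowest located minimum, by 5.2 kcal/mol. Take the second: going from the gas phase to a conductor-like polarizable continuum model of acetonitrile at B3LYP-D3(BJ)/ma-def2-SVP (with p functions on hydrogen), both on the geometries optimised in a conductor-like polarizable continuum model of water, in electronic energy, lowers the barrier, counted from the reactant at its lowest located minimum, by 6.0 kcal/mol. Take the third: going from the gas phase to a conductor-like polarizable continuum model of water at B3LYP-D3(BJ)/ma-def2-SVP (with p functions on hydrogen), both on the geometries optimised in a conductor-like polarizable continuum model of water, in electronic energy, lowers the barrier, counted from the reactant at its lowest located minimum, by 6.2 kcal/mol.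

Where does the step lead? It leads to `O=C=NC1(c2ccc(F)cc2)CC1` and chloride. The step has a -45.2 kcal/mol reaction energy between the minima at the two ends of the path, in electronic energy at B3LYP-D3(BJ)/ma-def2-SVP (with p functions on hydrogen) in a conductor-like polarizable continuum model of water. The step also has a -37.9 kcal/mol reaction energy between the minima at the two ends of the path, in electronic energy at ωB97M-V/def2-TZVP//B3LYP-D3(BJ)/ma-def2-SVP (with p functions on hydrogen) in a conductor-like polarizable continuum model of water.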